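In `C[B:5](C)[C@@H:9]1[CH:7]=[CH:8][CH:2]=[C:4]1c1cc(F)cc(F)c1>>C[B:5](C)[C@:4]1(c2cc(F)cc(F)c2)[CH:9]=[CH:7][CH:8]=[CH:2]1`, a dimethylboryl group and a difluorophenyl group sit on neighbouring carbons of a five-membered ring, and the aryl ring carries its two fluorine atoms meta to the carbon that joins it to the ring. As drawn, from left to right, this step is a [1,5]-sigmatropic shift of a boryl group around a cyclopentadiene ring. In the reactant, boron B5 is three-coordinate: its neighbours are two methyl groups and C9. C9 is the one saturated carbon of the ring; it bears a hydrogen besides the boron and is bonded to C4 and C7. C4 is an unsaturated ring carbon that holds the aryl group and has no hydrogen. Double bonds join C4 to C2 and C7 to C8, and a single bond between C2 and C8 links them into a conjugated diene within the ring. C2, C7 and C8 each bear one hydrogen. Boron passes between two directly bonded ring carbons, C9 and C4: B5-C4 forms and B5-C9 breaks. The two methyl groups stay on B5 and the aryl group stays on C4. In the same step, the double bonds of the ring shift by one position: C9-C7 rises to a double bond, C2-C8 rises to a double bond, C4-C2 drops to a single bond and C8-C7 drops to a single bond. The product is again a cyclopentadiene ring, now with C4 as its saturated carbon, bearing both the boryl group and the aryl group, while C9 is an unsaturated ring carbon that keeps its hydrogen. On geometries from B3LYP-D3(BJ)/def2-SVP throughout: electronic energies in the gas phase, with barriers from the reactant at its lowest located minimum. -0.9 kcal/mol: by so much this step's barrier moves from B3LYP/def2-SVP, 10.6 kcal/mol, to B3LYP-D3(BJ)/def2-SVP, 9.7 kcal/mol. Its class, 38 steps computed alike, has a median of +0.1 kcal/mol for that change, with eight of ten from -0.9 kcal/mol to +0.8 kcal/mol: this step lies at the lower edge of that span. Between B3LYP/def2-SVP and B3LYP-D3(BJ)/def2-SVP the class's median move is small, +0.1 kcal/mol: on a next step of this class computed alike it is the allowance that counts: 1.0 kcal/mol around the barrier at B3LYP/def2-SVP with the median added, as in eight of ten or more of these steps. For this step too the sum came within the allowance: 10.7 kcal/mol, 1.0 kcal/mol from its barrier at B3LYP-D3(BJ)/def2-SVP; with nothing added the two barriers lie 0.9 kcal/mol apart; this step is one of the 38 steps counted.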